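How high is the barrier when this bridged lactone gives up carbon dioxide, and what does the transition state look like?

Let us begin with what the forecaster had in front of it. It saw the structures, the bonds that change, the level and the medium, and it saw no number of the calculation.

So look at the same drawing first. The reaction is `COC(=O)[C@:5]12[C@@H](C)[C@H](C)[C@H:2]([CH:3]=[CH:7]1)[O:9][C:6]2=O>>COC(=O)[C:5]1=[CH:7][CH:3]=[CH:2][C@@H](C)[C@@H]1C.O=[C:6]=[O:9]`. As drawn, from left to right, this step is a retro-Diels-Alder loss of carbon dioxide from the bicyclic adduct of a 2-pyrone and an alkene.

Read the reactant atom by atom. C5 carries the ester group and is bonded to C6, the carbonyl carbon of the lactone. C6 is bonded to O9, and O9 is bonded to C2, so a two-atom bridge spans C5 and C2. A second bridge runs from C5 through C7 and C3 to C2, with a double bond between C7 and C3. The third bridge holds the two carbons with the methyl groups. Two bonds break, C5-C6 and C2-O9. C5-C7 and C3-C2 each rise to a double bond, C7-C3 drops to a single bond, and O9-C6 rises to a double bond in the carbon dioxide that leaves.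

The forecaster reasoned that stretching C5-C6 would build partial anionic or radical character at C5 that the ester group could spread out. It thought that the lone pairs of O9 would help C2-O9 to break as they became part of the carbon dioxide. The forecaster expected the carbon-oxygen bond to run ahead, so it expected C2-O9 to be the longer of the two breaking bonds at the transition state. The forecaster reasoned that the products should lie below the bicyclic lactone, but that breaking two sigma bonds at once should still cost energy. It expected the transition state to be central, since both bonds should be stretched past their normal lengths while neither fragment should yet have relaxed into its product geometry.

Now to the computed path, and first to the energies. The level is ωB97M-V/def2-TZVP//B3LYP-D3(BJ)/def2-SVP in the gas phase and the energies are given in electronic energy with zero-point energy, unless something else is named; a barrier is counted from the reactant at its lowest located minimum. For the step as a whole the calculation gives a reaction energy in electronic energy with zero-point energy between the separate, relaxed molecules of the two sides at ωB97M-V/def2-TZVP//B3LYP-D3(BJ)/def2-SVP in the gas phase that comes to -10.8 kcal/mol. The height you asked about is a barrier in electronic energy with zero-point energy above the reactant at its lowest located minimum at ωB97M-V/def2-TZVP//B3LYP-D3(BJ)/def2-SVP in the gas phase that comes to 33.4 kcal/mol. The blind forecast of 30.0 kcal/mol for the barrier in electronic energy with zero-point energy above the reactant at its lowest located minimum at ωB97M-V/def2-TZVP//B3LYP-D3(BJ)/def2-SVP in the gas phase came out 3.4 kcal/mol too low.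

Turn to the geometry, beginning with the carbon-carbon bond that breaks. The computed path opens with C5-C6 at 1.54 Å at the reactant end of the path, and then comes C5-C6 at 1.83 Å at the transition state. The forecast of 2.05 Å for C5-C6 came out 0.22 Å too long. Along the carbon-oxygen side the optimised structures have C2-O9 at 1.45 Å at the reactant end of the path and then C2-O9 at 2.14 Å at the transition state. The forecast of 2.15 Å for C2-O9 came out 0.01 Å too long, which counts as a hit.

Now a word on terms: by bond order is meant the Wiberg bond order in the IAO basis, by charge the IAO charge, at B3LYP-D3(BJ)/def2-SVP. With that settled, ask how far each bond has come. The two breaking bonds stand with C5-C6 with a bond order of 0.55 at the transition state and C2-O9 with a bond order of 0.28. Around the ring the calculation places C5-C7 with a bond order of 1.23, C3-C2 with a bond order of 1.40 and C7-C3 with a bond order of 1.48. In the carbon dioxide unit sits O9-C6 with a bond order of 1.52. In terms of progress, C5-C6 has made 40% of its change in bond order, and C2-O9 has made 69% of its change in bond order. At the transition state, C5-C6 is less advanced than C2-O9, and along the path the bonds change in one stage. On average the two breaking bonds stand at 54% of their change in bond order at the transition state. The blind forecast that the transition state would be central holds: the saddle point is central.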